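`COC(=O)[C:7]#[N+:6][S-:5].CO[C:3]1=[CH:8]CCC1=O`

Let us start at the board with what sits on the reacting atoms. In the open-chain molecule C7 carries a methyl ester and is triple-bonded to N6, and N6 carries S5. In the ring molecule C3 carries a methoxy group and is bonded to the ketone carbon, while C8 carries one hydrogen and a ring methylene. We write the whole step out: `COC(=O)[C:7]#[N+:6][S-:5].CO[C:3]1=[CH:8]CCC1=O>>COC(=O)[C:7]1=[N:6][S:5][C@:3]2(OC)C(=O)CC[C@H:8]12`.

As drawn, from left to right, this step is a 1,3-dipolar cycloaddition of a nitrile sulfide to an alkene.

Two bonds form, C7-C8 and S5-C3. C7-N6 drops to a double bond, and C8-C3 drops to a single bond. As drawn, the product has a new five-membered ring fused to the old five-membered ring.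

What would someone reason from the drawing alone? The forecaster reasoned that the ester would make C7 the electrophilic end of the dipole. It reasoned that the methoxy group would push electron density onto C8. That pairing of the two ends should keep the barrier down, although the conjugation of the alkene with the ketone should cost something. It thought the dipole high in energy, and that should also keep the barrier down. The forecaster expected a sulfur-carbon bond to be weaker than a carbon-carbon bond and the conjugation of the enone to be lost, so the reaction energy should be less negative than in an all-carbon case. It reasoned that the unstable dipole would still carry the step downhill.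

Now we need a convention: unless something else is named, an energy here is an electronic energy at ωB97M-V/def2-TZVP on geometries from B3LYP-D3(BJ)/def2-SVP in the gas phase, and a barrier is counted from the separated molecules. The calculation finds a barrier in electronic energy above the separated molecules at ωB97M-V/def2-TZVP//B3LYP-D3(BJ)/def2-SVP in the gas phase that comes to 5.2 kcal/mol. Concerning the height of the climb, the blind forecast of 13.0 kcal/mol for the barrier in electronic energy above the separated molecules at ωB97M-V/def2-TZVP//B3LYP-D3(BJ)/def2-SVP in the gas phase was 7.8 kcal/mol too high.

Let us go through the kinds of energy. Zero-point energy is the vibrational energy that a molecule keeps even in its lowest vibrational state. With that term we have a barrier in electronic energy with zero-point energy above the separated molecules at ωB97M-V/def2-TZVP//B3LYP-D3(BJ)/def2-SVP in the gas phase that comes to 6.0 kcal/mol. Enthalpy comes next, with a barrier in enthalpy above the separated molecules at ωB97M-V/def2-TZVP//B3LYP-D3(BJ)/def2-SVP in the gas phase that comes to 5.7 kcal/mol. On the free-energy line we write a barrier in free energy (harmonic, 1 atm) above the separated molecules at ωB97M-V/def2-TZVP//B3LYP-D3(BJ)/def2-SVP in the gas phase that comes to 19.1 kcal/mol. Beneath it goes a barrier in free energy (low modes after Grimme, 1 atm) above the separated molecules at ωB97M-V/def2-TZVP//B3LYP-D3(BJ)/def2-SVP in the gas phase that comes to 19.8 kcal/mol. The standard state comes next, with a barrier in free energy (harmonic, 1 M) above the separated molecules at ωB97M-V/def2-TZVP//B3LYP-D3(BJ)/def2-SVP in the gas phase that comes to 17.2 kcal/mol. Its partner on the board is a barrier in free energy (low modes after Grimme, 1 M) above the separated molecules at ωB97M-V/def2-TZVP//B3LYP-D3(BJ)/def2-SVP in the gas phase that comes to 17.9 kcal/mol.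

From where do we count? The two partners can also meet in a complex, and from there the calculation has a barrier in electronic energy above the complex of the two partners at ωB97M-V/def2-TZVP//B3LYP-D3(BJ)/def2-SVP in the gas phase that comes to 8.9 kcal/mol. That complex is a second zero on the same path, and we keep the two apart. Counted from the complex of the two partners the barrier in electronic energy at B3LYP-D3(BJ)/def2-SVP in the gas phase is 7.5 kcal/mol higher than counted from the separated molecules. The depth of the complex is no sharp number here: in a double-zeta basis close partners borrow each other's basis functions, and that lowers both the complex and the transition state by a few kcal/mol against the separated molecules.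

Where does the step lead? The path ends with a reaction energy in electronic energy between the minima at the two ends of the path at ωB97M-V/def2-TZVP//B3LYP-D3(BJ)/def2-SVP in the gas phase that comes to -45.7 kcal/mol. We also have a reaction energy in electronic energy between the minima at the two ends of the path at B3LYP-D3(BJ)/def2-SVP in the gas phase that comes to -34.1 kcal/mol. The two sides give a reaction energy in electronic energy between the separate, relaxed molecules of the two sides at ωB97M-V/def2-TZVP//B3LYP-D3(BJ)/def2-SVP in the gas phase that comes to -52.4 kcal/mol. The blind forecast of -46.0 kcal/mol for the reaction energy in electronic energy between the separate, relaxed molecules of the two sides at ωB97M-V/def2-TZVP//B3LYP-D3(BJ)/def2-SVP in the gas phase was 6.4 kcal/mol too high.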